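What is the barrier of the step `CS[C:9](=[S:6])[O:2][c:5]1ccc(C)cc1>>CS[C:9]([S:6][c:5]1ccc(C)cc1)=[O:2]`, and how does the number quoted for its one saddle point depend on the way it is taken?

C5-S6 has to form and C5-O2 has to break. Both bonds belong to the same ring carbon, C5, which leaves O2 and arrives at S6, and both of those atoms stay on C9. Around C9 the drawn structures change as well: O2-C9 rises to a double bond and C9-S6 drops to a single bond. The methylthio group on C9 and the methyl group on the six-membered ring appear unchanged on both sides. The step drawn here, read from left to right, is a 1,3 shift of an aryl group from oxygen to sulfur in O-aryl thiono compounds.

How high does the saddle point stand above the reactant? How far does that height move when the same geometries are taken to other levels, and when a continuum solvent surrounds them? And where does the step lead?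

For the height, an energy convention is needed. The level is ωB97M-V/def2-TZVP//B3LYP-D3(BJ)/def2-SVP in the gas phase, the energies are given in electronic energy and a barrier is counted from the reactant at its lowest located minimum, unless something else is named. The calculation finds, for the passage of C5 from O2 to S6, a 42.6 kcal/mol barrier above the reactant at its lowest located minimum, in electronic energy at ωB97M-V/def2-TZVP//B3LYP-D3(BJ)/def2-SVP in the gas phase.

Now the level of theory. Keeping the structures of the saddle point and of the minima on both sides as B3LYP-D3(BJ)/def2-SVP gave them, the barrier in electronic energy above the reactant at its lowest located minimum in the gas phase is 41.0 kcal/mol at B3LYP-D3(BJ)/def2-SVP, 38.7 kcal/mol at B3LYP-D3(BJ)/def2-TZVP, 46.2 kcal/mol at M06-2X/6-31G(d), 39.8 kcal/mol at PBE0-D3(BJ)/def2-TZVP and 42.6 kcal/mol at ωB97M-V/def2-TZVP. Each of these barriers can be read against the level that produced the geometries. The first comparison keeps the functional and changes the basis set: set against B3LYP-D3(BJ)/def2-SVP, B3LYP-D3(BJ)/def2-TZVP//B3LYP-D3(BJ)/def2-SVP lowers the barrier, counted from the reactant at its lowest located minimum, by 2.3 kcal/mol; both barriers are in electronic energy in the gas phase. The second changes the functional as well: set against B3LYP-D3(BJ)/def2-SVP, PBE0-D3(BJ)/def2-TZVP//B3LYP-D3(BJ)/def2-SVP lowers the barrier, counted from the reactant at its lowest located minimum, by 1.2 kcal/mol; both barriers are in electronic energy in the gas phase. The third changes both once more: set against B3LYP-D3(BJ)/def2-SVP, M06-2X/6-31G(d)//B3LYP-D3(BJ)/def2-SVP raises the barrier, counted from the reactant at its lowest located minimum, by 5.2 kcal/mol; both barriers are in electronic energy in the gas phase.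

The medium comes last, with two continuum models for each of two solvents. For the first solvent, the barrier, counted from the reactant at its lowest located minimum, rises by 1.1 kcal/mol on the way from the gas phase into a conductor-like polarizable continuum model of acetonitrile, at B3LYP-D3(BJ)/def2-SVP, in electronic energy. The second model of that solvent stands beside it: the barrier, counted from the reactant at its lowest located minimum, rises by 1.1 kcal/mol on the way from the gas phase into the SMD (solvation model based on density) continuum model of acetonitrile, at B3LYP-D3(BJ)/def2-SVP, in electronic energy. For the second solvent, the barrier, counted from the reactant at its lowest located minimum, moves by 0.5 kcal/mol on the way from the gas phase into a conductor-like polarizable continuum model of toluene, at B3LYP-D3(BJ)/def2-SVP, in electronic energy: the two values count as about the same. Its second model completes the set: the barrier, counted from the reactant at its lowest located minimum, moves by 0.6 kcal/mol on the way from the gas phase into the SMD (solvation model based on density) continuum model of toluene, at B3LYP-D3(BJ)/def2-SVP, in electronic energy: the two values count as about the same.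

Where does the step lead? The step has a -13.5 kcal/mol reaction energy between the minima at the two ends of the path, in electronic energy at B3LYP-D3(BJ)/def2-SVP in the gas phase. The reaction has a -15.0 kcal/mol reaction energy between the minima at the two ends of the path, in electronic energy at ωB97M-V/def2-TZVP//B3LYP-D3(BJ)/def2-SVP in the gas phase.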